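Let us start with what the forecaster has on the board and what it lacks. It has the drawn reactant `[H]/N=[c:7]1\[n:4][c:8](C)[c:5]1=O`, the two products `CC#N` and `N=C=C=O`, and the list of bonds that change. It has no geometry, no energy and no bond order from any calculation.

We read the drawing ourselves. The reactant is a four-membered ring made of C7, N4, C8 and C5. C7 carries an exocyclic imine nitrogen, C5 carries an exocyclic oxygen, and C8 carries the methyl group. Two ring bonds go: C5-C8 breaks and C7-N4 breaks. What remains is N4 and C8 in the nitrile, and C7 and C5 in the cumulated fragment. No atom migrates and no new bond is made.

Now the forecaster's line of thought. The forecaster reasoned that opening a small ring and releasing a nitrile should give off energy. From that it expected a transition state close to the reactant, with both breaking bonds stretched only moderately. The forecaster argued that a barrier should remain, since two bonds would have to be weakened at once while the ring opens toward two linear fragments. It thought that rings of this sort would be fragile, and that the exocyclic imine on C7 would help spread the charge developing along C7-N4. The forecaster concluded that the barrier should sit in the middle range of thermal reactions. On the two lengths, the forecaster pictured the carbon-carbon bond as the one that would be stretched further, and it expected the carbon-nitrogen bond to stay closer to its starting length.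

We turn to the optimised structures, beginning with geometry. In the ring we find C5-C8 at 1.53 Å at the reactant end of the path and C7-N4 at 1.46 Å. The reacting atoms form a ring of four atoms at the saddle point, and there the carbon-carbon bond appears as C5-C8 at 1.88 Å at the transition state. For this distance, the forecast of 2.05 Å for C5-C8 is 0.17 Å longer than the calculated value. Across the ring, the calculation has C7-N4 at 2.49 Å. The forecast of 1.85 Å for C7-N4 is 0.64 Å shorter than the calculated value.

Next we ask which motion carries the system over the top. The saddle point has a single imaginary frequency of 436i cm-1. Within that mode, C5-C8 makes up 94% of the stretching of the two breaking bonds in the imaginary mode.

How far has each bond come in electronic terms? A word on definitions: the charges are IAO charges and the bond orders are of Wiberg's kind, in the IAO basis, at B3LYP-D3(BJ)/def2-SVP. On that scale, C5-C8 stands at 56% of its change in bond order at the transition state, and C7-N4 stands at 83% of its change in bond order. The remaining bonding shows up as C5-C8 with a bond order of 0.41 and C7-N4 with a bond order of 0.17. The two bonds that stay in the fragments appear as C5-C7 with a bond order of 1.28 and C8-N4 with a bond order of 2.41. As an overall measure, the two breaking bonds have made 69% of their change in bond order on average. Concerning where the saddle point lies along the path, the blind forecast that the transition state would be early does not hold: the transition state is late.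

That leaves the energies, and we fix the convention before we write any on the board: energies are given in electronic energy at ωB97M-V/def2-TZVP//B3LYP-D3(BJ)/def2-SVP in the gas phase, unless something else is named, and a barrier is counted from the minimum at the reactant end of the path. From end to end, the computed path has a reaction energy of 33.6 kcal/mol in electronic energy between the minima at the two ends of the path at ωB97M-V/def2-TZVP//B3LYP-D3(BJ)/def2-SVP in the gas phase. At this level the step is uphill, so the forecaster's guess that it would give off energy does not hold. For the climb to the saddle point we obtain a barrier in electronic energy above the minimum at the reactant end of the path at ωB97M-V/def2-TZVP//B3LYP-D3(BJ)/def2-SVP in the gas phase that comes to 52.3 kcal/mol. Set against that number, the blind forecast of 27.0 kcal/mol for the barrier in electronic energy above the minimum at the reactant end of the path at ωB97M-V/def2-TZVP//B3LYP-D3(BJ)/def2-SVP in the gas phase lies 25.3 kcal/mol under the calculated value.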